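In `COC(OC)[C:9]#[N+:1][N-:4][C:3]1=[C:8]([CH3:2])CCC1>>COC(OC)/[CH:9]=[N:1]/[N:4]=[C:3]1/CCC[C:8]1=[CH2:2]`, the bond H2-C9 has to form and the bond H2-C2 has to break. The step drawn here, read from left to right, is a [1,6] shift of hydrogen from a methyl group, cis to the dipole on the far carbon of the vinyl group, to the nitrile carbon of an N-vinyl nitrile imine, giving an azine. This shift is one of two rival steps of this nitrile imine, and this calculation does not show it to beat the other, ring closure to a 4H-pyrazole.

The drawing supplies the setting. C2 is the methyl carbon, attached to C8. C8 is doubly bonded to C3, and both atoms belong to the ring of the reactant. That ring has five members. C3 carries N4, N4 is joined to N1, and N1 is triply bonded to C9, which bears a carbon with two methoxy groups. H2 therefore has to travel between the two ends of the chain C2, C8, C3, N4, N1, C9. The hydrogen is not the only thing to change in the drawing: C2-C8 rises to a double bond, C8-C3 drops to a single bond, C3-N4 rises to a double bond, and N1-C9 drops to a double bond.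

Several matters remain open, and the drawing settles none of them. For what follows, the charges are IAO charges and the bond orders are of Wiberg's kind, in the IAO basis, at B3LYP-D3(BJ)/def2-SVP. How long are the two bonds to H2 at the saddle point? Which of them has come further? Where between reactant and product does that point lie? What happens to the charge on the hydrogen and on the two carbons that exchange it?

The optimised saddle point has 1.35 Å for H2-C9 and 1.36 Å for H2-C2 at the transition state. Their bond orders are H2-C9 with a bond order of 0.45 and H2-C2 with a bond order of 0.47. On progress, H2-C9 has covered 48% of the way to its product bond order, and H2-C2 has covered 51% of the way to its product bond order. In the calculation, H2-C2 and H2-C9 are about equally far along at the transition state, and the saddle point is central. Along the carbon and nitrogen chain the same structure has C2-C8 with a bond order of 1.29 at the transition state, C3-N4 with a bond order of 1.30 and C8-C3 with a bond order of 1.45. At the far end of the chain it has N1-C9 with a bond order of 1.95 and N1-N4 with a bond order of 1.37. As for the path itself, the path runs in one stage.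

The hydrogen in transit carries 0.13 e on H2 at the reactant end of the path, against 0.13 e on H2 at the transition state. The carbon giving it up carries -0.40 e on C2 at the reactant end of the path, against -0.34 e on C2 at the transition state. The carbon receiving it carries -0.09 e on C9 at the reactant end of the path, against -0.03 e on C9 at the transition state.

How high is the climb to this saddle point, and where does the step end? Here energies are given in electronic energy at ωB97M-V/def2-TZVP//B3LYP-D3(BJ)/def2-SVP in the gas phase and a barrier is counted from the reactant at its lowest located minimum, unless something else is named. The climb comes out as a 22.9 kcal/mol barrier at ωB97M-V/def2-TZVP//B3LYP-D3(BJ)/def2-SVP in the gas phase, in electronic energy, above the reactant at its lowest located minimum. The step closes with a -29.1 kcal/mol reaction energy at ωB97M-V/def2-TZVP//B3LYP-D3(BJ)/def2-SVP in the gas phase, in electronic energy, between the reactant and the product, each at its lowest located minimum.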